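In `C[C:5](C)=[O+:9][O-:6].Fc1cccc(C[SH:3])c1>>C[C:5](C)([O:9][OH:6])[S:3]Cc1cccc(F)c1`, the bonds C5-S3 and O6-H3 have to form and S3-H3 has to break. The step drawn here, read from left to right, is an addition of the S-H bond of a single thiol molecule across a carbonyl oxide, computed in the gas phase. Partner A is `C[C:5](C)=[O+:9][O-:6]`, which bears C5, O6 and O9, and partner B is `Fc1cccc(C[SH:3])c1`, which bears S3 and H3. In partner A, C5 carries two methyl groups and a double bond to O9. O9 bears the formal positive charge and is bonded to O6, which bears the formal negative charge. In partner B, S3 holds H3 and a methylene group attached to a benzene ring, with the fluorine meta to that methylene. In the product, C5 carries S3, O9 and both methyl groups, O9 remains bonded to O6, and the former H3 is now on O6; C5-O9 drops to a single bond.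

The drawing leaves several matters open. What are the lengths of the three reacting bonds at the saddle point? Does the hydrogen leave sulfur and reach oxygen as one motion? Which partner gives electrons? How high is the barrier, and where does the step end?

The optimised saddle point has lengths of 2.76 Å for C5-S3 and 1.39 Å for O6-H3 and 1.53 Å for S3-H3 at the transition state. Against these stand S3-H3 at 1.38 Å at the reactant end of the path, C5-S3 at 1.88 Å at the product end of the path and O6-H3 at 0.98 Å. Lengths alone do not place the structure on the path, and bond orders are the next measure to consult. Here, charges are IAO charges and bond orders are Wiberg bond orders in the IAO basis, at B3LYP-D3(BJ)/def2-SVP. C5-S3 has covered 23% of the way to its product bond order at the transition state, O6-H3 has covered 32% of the way to its product bond order, and S3-H3 has covered 29% of the way to its product bond order. The three forming and breaking bonds have made 28% of their change in bond order on average, and the calculation assigns a synchronicity of 0.91 at the transition state. This is an early transition state. The double bond of partner A is also involved, with C5-O9 with a bond order of 1.40 at the transition state.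

Now the hydrogen. Along the path O6-H3 and S3-H3 change together, and O6-H3 and S3-H3 are about equally far along at the transition state. The path has a single stage.

Two quantities bear on the direction of electron flow. For the frontier orbitals, the gap from the HOMO of partner A to the LUMO of partner B at B3LYP-D3(BJ)/def2-SVP, 5.2 eV, is larger than the gap from the HOMO of partner B to the LUMO of partner A at B3LYP-D3(BJ)/def2-SVP, 4.9 eV. For the charges at the saddle point, partner A has given up 0.07 e of charge at the transition state, and partner B has taken up 0.07 e of charge at the transition state.

The energies remain. In what comes next, energies are given in free energy (harmonic, 1 M) at M06-2X/def2-TZVP//B3LYP-D3(BJ)/def2-SVP in the gas phase and a barrier is counted from the separated molecules, unless something else is named. The calculation gives a 6.2 kcal/mol barrier in free energy (harmonic, 1 M) above the separated molecules at M06-2X/def2-TZVP//B3LYP-D3(BJ)/def2-SVP in the gas phase. The step closes with a reaction energy that comes to -28.7 kcal/mol in free energy (harmonic, 1 M) between the separate, relaxed molecules of the two sides at M06-2X/def2-TZVP//B3LYP-D3(BJ)/def2-SVP in the gas phase.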